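`O=[C:7]=[C:9](F)F.CN(C)C(=O)[C:5]#[CH:2]`

How much does the barrier of this step depend on the level of theory?

Let us start with the bonds. The two to make are C9-C5 and C7-C2, in the reaction `O=[C:7]=[C:9](F)F.CN(C)C(=O)[C:5]#[CH:2]>>CN(C)C(=O)[C:5]1=[CH:2][C:7](=O)[C:9]1(F)F`. Take the partners one at a time. In the ketene `O=[C:7]=[C:9](F)F`, C7 carries the oxygen, C9 carries two fluorine atoms, and a double bond joins them. In the alkyne `[CH:2]#[C:5]C(=O)N(C)C`, C5 carries the dimethylamide group, C2 carries the hydrogen, and a triple bond joins them. The carbon with the two fluorine atoms thus becomes bonded to the carbon with the dimethylamide group, and the carbon with the oxygen to the carbon with the hydrogen. C9-C7 drops to a single bond. C2-C5 is drawn double in the product `CN(C)C(=O)[C:5]1=[CH:2][C:7](=O)[C:9]1(F)F`, which has a four-membered ring of C5, C2, C7 and C9. As drawn, from left to right, this step is a [2+2] cycloaddition of a ketene with an alkyne to a cyclobutenone.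

Now to your question. The saddle point and the minima on both sides were optimised at B3LYP-D3(BJ)/def2-SVP, and every other level named below is a single point on those structures. Two questions are open. How high is the barrier at each level? How large is the shift against the level of the geometry?

A word on the convention: what follows is electronic energy at B3LYP-D3(BJ)/def2-SVP in the gas phase, with each barrier counted from the separated molecules, wherever nothing else is named. For the level of the geometry, the calculation finds a 3.8 kcal/mol barrier in electronic energy above the separated molecules at B3LYP-D3(BJ)/def2-SVP in the gas phase. Across the whole step, from one side of the arrow to the other, there is a -72.5 kcal/mol reaction energy in electronic energy between the separate, relaxed molecules of the two sides at B3LYP-D3(BJ)/def2-SVP in the gas phase.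

Take B3LYP/6-31G(d) next. The saddle point now stands at a 7.2 kcal/mol barrier in electronic energy above the separated molecules at B3LYP/6-31G(d)//B3LYP-D3(BJ)/def2-SVP in the gas phase. The two sides of the arrow are separated by a -69.7 kcal/mol reaction energy in electronic energy between the separate, relaxed molecules of the two sides at B3LYP/6-31G(d)//B3LYP-D3(BJ)/def2-SVP in the gas phase. Going from B3LYP-D3(BJ)/def2-SVP to B3LYP/6-31G(d)//B3LYP-D3(BJ)/def2-SVP, in electronic energy in the gas phase, raises the barrier, counted from the separated molecules, by 3.4 kcal/mol.

Then comes PBE0-D3(BJ)/def2-TZVP. This single point yields a 4.5 kcal/mol barrier in electronic energy above the separated molecules at PBE0-D3(BJ)/def2-TZVP//B3LYP-D3(BJ)/def2-SVP in the gas phase. For the step as a whole we have a -75.9 kcal/mol reaction energy in electronic energy between the separate, relaxed molecules of the two sides at PBE0-D3(BJ)/def2-TZVP//B3LYP-D3(BJ)/def2-SVP in the gas phase. Going from B3LYP-D3(BJ)/def2-SVP to PBE0-D3(BJ)/def2-TZVP//B3LYP-D3(BJ)/def2-SVP, in electronic energy in the gas phase, moves the barrier, counted from the separated molecules, by 0.7 kcal/mol: the two values count as about the same.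

Two levels remain, ωB97M-V/def2-TZVP and ωB97X-D/6-311+G(d,p). Take them in that order. The first puts the saddle point at a 9.8 kcal/mol barrier in electronic energy above the separated molecules at ωB97M-V/def2-TZVP//B3LYP-D3(BJ)/def2-SVP in the gas phase. Its value for the whole step is a -71.4 kcal/mol reaction energy in electronic energy between the separate, relaxed molecules of the two sides at ωB97M-V/def2-TZVP//B3LYP-D3(BJ)/def2-SVP in the gas phase. Going from B3LYP-D3(BJ)/def2-SVP to ωB97M-V/def2-TZVP//B3LYP-D3(BJ)/def2-SVP, in electronic energy in the gas phase, raises the barrier, counted from the separated molecules, by 6.0 kcal/mol.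

The last single point has a 9.8 kcal/mol barrier in electronic energy above the separated molecules at ωB97X-D/6-311+G(d,p)//B3LYP-D3(BJ)/def2-SVP in the gas phase. On the same structures, the whole step comes to a -73.3 kcal/mol reaction energy in electronic energy between the separate, relaxed molecules of the two sides at ωB97X-D/6-311+G(d,p)//B3LYP-D3(BJ)/def2-SVP in the gas phase. Going from B3LYP-D3(BJ)/def2-SVP to ωB97X-D/6-311+G(d,p)//B3LYP-D3(BJ)/def2-SVP, in electronic energy in the gas phase, raises the barrier, counted from the separated molecules, by 6.0 kcal/mol.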